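`CC(C[CH:9]=[O:5])[CH:8](C)[NH2:2]`

Notes to self on the ring first: at the saddle point the reacting atoms C8, H8, C9, O5, H2 and N2 form a ring of six atoms. The step is `CC(C[CH:9]=[O:5])[CH:8](C)[NH2:2]>>[H]/[N:2]=[C:8](\C)C(C)C[CH2:9][OH:5]`. The reactant `C[CH:8]([NH2:2])C(C)C[CH:9]=[O:5]` carries an amine nitrogen N2 on C8 and an aldehyde group at C9, with two carbons of the chain between C8 and C9. Reading the drawn structures: H8 leaves C8, meaning C8-H8 breaks, and C9-H8 forms. H2 leaves the nitrogen, meaning N2-H2 breaks, and O5-H2 forms. Two bonds form and two bonds break. C8-N2 rises to a double bond, and C9-O5 drops to a single bond. The product `[H]/N=C(\C)C(C)CCO` is an imine at one end of the chain and an alcohol at the other. In short, the amine end hands two hydrogens across to the aldehyde end inside one molecule.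

The saddle point and the minima on both sides were optimised at B3LYP-D3(BJ)/def2-SVP; each of the other levels is a single point on those structures.

Questions to keep open. How high is the barrier for moving two hydrogens around this ring? What does each of the other levels give for it? What does the dispersion term do to it?

Convention before any energy: unless something else is named, an energy here is an electronic energy at B3LYP-D3(BJ)/def2-SVP in the gas phase, and a barrier is counted from the minimum at the reactant end of the path.

Barriers, level by level: keeping the structures of the saddle point and of the minima on both sides as B3LYP-D3(BJ)/def2-SVP gave them, the barrier in electronic energy above the minimum at the reactant end of the path in the gas phase is 36.4 kcal/mol at B3LYP-D3(BJ)/def2-SVP, 37.5 kcal/mol at B3LYP/def2-SVP, 42.5 kcal/mol at M06-2X/def2-TZVP and 41.9 kcal/mol at ωB97M-V/def2-TZVP.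

Reaction energies, same order of levels. For the geometry's own level the result is a reaction energy of -2.3 kcal/mol in electronic energy between the minima at the two ends of the path at B3LYP-D3(BJ)/def2-SVP in the gas phase. Leaving the dispersion term out, I get a reaction energy of -1.9 kcal/mol in electronic energy between the minima at the two ends of the path at B3LYP/def2-SVP//B3LYP-D3(BJ)/def2-SVP in the gas phase. Next comes a reaction energy of -3.1 kcal/mol in electronic energy between the minima at the two ends of the path at M06-2X/def2-TZVP//B3LYP-D3(BJ)/def2-SVP in the gas phase. The fourth entry is a reaction energy of -1.8 kcal/mol in electronic energy between the minima at the two ends of the path at ωB97M-V/def2-TZVP//B3LYP-D3(BJ)/def2-SVP in the gas phase.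

Now the shifts in the barrier. On the dispersion term: at B3LYP-D3(BJ)/def2-SVP, in electronic energy, the D3(BJ) dispersion term lowers the barrier, counted from the minimum at the reactant end of the path, by 1.1 kcal/mol. Set against B3LYP-D3(BJ)/def2-SVP, M06-2X/def2-TZVP//B3LYP-D3(BJ)/def2-SVP raises the barrier, counted from the minimum at the reactant end of the path, by 6.0 kcal/mol, both in electronic energy in the gas phase. Set against B3LYP-D3(BJ)/def2-SVP, ωB97M-V/def2-TZVP//B3LYP-D3(BJ)/def2-SVP raises the barrier, counted from the minimum at the reactant end of the path, by 5.5 kcal/mol, both in electronic energy in the gas phase.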